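Look at the drawing before you think about any energy, and take one member as your model: `N#CC[N:3]=[N+:8]=[N-:5].COC(=O)c1ccc([C:7]#[CH:6])cc1>>COC(=O)c1ccc(-[c:7]2[n:3](CC#N)[n:8][n:5][cH:6]2)cc1`. In the azide `N#CC[N:3]=[N+:8]=[N-:5]`, N3 carries a methylene group with a cyano group on it, N8 stands in the middle, and N5 is the terminal nitrogen. In the alkyne `[CH:6]#[C:7]c1ccc(C(=O)OC)cc1`, C6 carries a hydrogen and C7 carries the group that varies. What must happen? Two new bonds form, N3-C7 and N5-C6. The product `COC(=O)c1ccc(-c2cnnn2CC#N)cc1` holds a new ring of five atoms, three nitrogens and two carbons.

All four members share this azide, and all four join the same pairs of atoms. So what differs? Only the group on C7. In the 4-(methoxycarbonyl)phenyl member, a ring stands on C7 with an ester group at the position opposite. In the 4-pyridyl member, `[CH:6]#[C:7]c1ccncc1`, the ring nitrogen takes that opposite position. In the 3,5-difluorophenyl member, `[CH:6]#[C:7]c1cc(F)cc(F)c1`, the ring carries two fluorines, each meta to the alkyne. In the (methoxycarbonyl)methyl member, `[CH:6]#[C:7]CC(=O)OC`, a methylene group stands between C7 and the ester group. You therefore have two groups: three members with a ring bonded directly to C7, and one with a saturated carbon there.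

What would you guess from these structures alone? The forecaster reasoned that the saturated carbon would insulate the ester from the triple bond, and that the (methoxycarbonyl)methyl member should have the highest barrier. The forecaster argued that conjugation with a ring should lower the accepting orbital of the alkyne, and that all three ring members should lie beneath that one. The forecaster thought that the two meta fluorines would act only inductively, and that the 3,5-difluorophenyl member should sit above the other two ring members. The forecaster expected that the para ester would pull slightly harder than the ring nitrogen, and that the 4-(methoxycarbonyl)phenyl member would come lowest with the 4-pyridyl member just behind it.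

Now to the calculation. The level is ωB97M-V/def2-TZVP//B3LYP-D3(BJ)/def2-SVP in the gas phase, the energies are given in electronic energy and a barrier is counted from the separated molecules, unless something else is named. The blind forecast that the barriers would rise in the order the 4-(methoxycarbonyl)phenyl member, the 4-pyridyl member, the 3,5-difluorophenyl member and the (methoxycarbonyl)methyl member does not hold: in rising order of the barrier in electronic energy above the separated molecules at ωB97M-V/def2-TZVP//B3LYP-D3(BJ)/def2-SVP in the gas phase: the (methoxycarbonyl)methyl member, 15.7 kcal/mol; the 4-(methoxycarbonyl)phenyl member, 17.3 kcal/mol, and the 4-pyridyl member, 17.3 kcal/mol, and the 3,5-difluorophenyl member, 17.7 kcal/mol, about the same. That leaves a range of 2.0 kcal/mol between the lowest and the highest value of the barrier in electronic energy above the separated molecules at ωB97M-V/def2-TZVP//B3LYP-D3(BJ)/def2-SVP in the gas phase in the series.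

Which other quantity can you set beside those barriers? Try the reaction energy. In rising order of the reaction energy in electronic energy between the separate, relaxed molecules of the two sides at ωB97M-V/def2-TZVP//B3LYP-D3(BJ)/def2-SVP in the gas phase: the (methoxycarbonyl)methyl member, -78.2 kcal/mol; the 4-(methoxycarbonyl)phenyl member, -73.2 kcal/mol, and the 4-pyridyl member, -72.9 kcal/mol, and the 3,5-difluorophenyl member, -72.8 kcal/mol, about the same.

How far have the bonds come at the saddle point? The bond orders are of Wiberg's kind, in the IAO basis and the charges are IAO charges, at B3LYP-D3(BJ)/def2-SVP. The transition state is early in all four members. The two forming bonds have made 22% of their change in bond order on average at the transition state of the (methoxycarbonyl)methyl member, and the two forming bonds have made 22% of their change in bond order on average at the transition state of the 4-(methoxycarbonyl)phenyl member. The two remaining members read this way: the two forming bonds have made 22% of their change in bond order on average at the transition state of the 4-pyridyl member, and the two forming bonds have made 22% of their change in bond order on average at the transition state of the 3,5-difluorophenyl member.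

What about one distance? The optimised structures have N3-C7 measuring 2.25 Å at the transition state of the (methoxycarbonyl)methyl member and N3-C7 measuring 2.25 Å at the transition state of the 4-(methoxycarbonyl)phenyl member. Beside them stand N3-C7 measuring 2.24 Å at the transition state of the 4-pyridyl member and N3-C7 measuring 2.25 Å at the transition state of the 3,5-difluorophenyl member.

And how evenly do the two new bonds change? The calculation assigns a synchronicity of 0.91 at the transition state of the (methoxycarbonyl)methyl member and a synchronicity of 0.88 at the transition state of the 4-(methoxycarbonyl)phenyl member, next to a synchronicity of 0.88 at the transition state of the 4-pyridyl member and a synchronicity of 0.88 at the transition state of the 3,5-difluorophenyl member.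

Finally, look at the carbon that carries the varied group. You find C7 with a charge of 0.01 e at the transition state of the (methoxycarbonyl)methyl member and C7 with a charge of 0.00 e at the transition state of the 4-(methoxycarbonyl)phenyl member, then C7 with a charge of -0.01 e at the transition state of the 4-pyridyl member and C7 with a charge of -0.01 e at the transition state of the 3,5-difluorophenyl member.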